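Start with what is drawn. The diene is `N#C[C:1]1=[CH:6]C[CH:9]=[CH:4]1`, a five-membered ring with a cyano group on C1, and C1 sits next to C6, one of the two ring carbons that gain a bond. The other partner is an aldehyde, `[O:8]=[CH:7]C(F)(F)F` in one member and `C[CH:7]=[O:8]` in the other. C6-C7 forms and C9-O8 forms, giving `N#C[C:1]1=[CH:4][C@H:9]2C[C@@H:6]1[C@H:7](C(F)(F)F)[O:8]2` or `C[C@H:7]1[O:8][C@@H:9]2[CH:4]=[C:1](C#N)[C@H:6]1C2`. The only thing changed is the group on C7, trifluoromethyl against methyl, and C7 is itself an atom that gains a bond. Both transition states are exo, with the reacting atoms in a ring of six.

What would one expect from the structures alone? The forecaster reasoned that the cyano group would pull electron density out of the diene, so the reaction should depend on how electrophilic the carbonyl group is. It reasoned that a methyl group would donate weakly and push the empty carbonyl orbital up, while a trifluoromethyl group should pull it down and leave C7 more open to attack by C6. The forecaster expected the trifluoromethyl member to have the lower barrier by a clear gap.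

Convention for my energies: barriers are counted from the separated molecules; unless something else is named they are given in electronic energy, in the gas phase, at ωB97M-V/def2-TZVP//B3LYP-D3(BJ)/def2-SVP. On which member comes out below: the blind forecast that the trifluoromethyl member would have the lower barrier holds: the barrier in electronic energy above the separated molecules at ωB97M-V/def2-TZVP//B3LYP-D3(BJ)/def2-SVP in the gas phase for the trifluoromethyl member, 15.5 kcal/mol, is lower than that for the methyl member, 23.8 kcal/mol. The difference itself is worth writing down: the barrier in electronic energy above the separated molecules at ωB97M-V/def2-TZVP//B3LYP-D3(BJ)/def2-SVP in the gas phase of the trifluoromethyl member lies 8.3 kcal/mol below that of the methyl member. The blind forecast of 5.0 kcal/mol for the gap by which the trifluoromethyl member would lie below the other, both barriers taken in electronic energy above the separated molecules at ωB97M-V/def2-TZVP//B3LYP-D3(BJ)/def2-SVP in the gas phase, came out 3.3 kcal/mol too small.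

Now the two transition states. Note on definitions: charges are IAO charges and bond orders are Wiberg bond orders in the IAO basis, at B3LYP-D3(BJ)/def2-SVP. The changed group stands on C7, and the bond to ask about next is C6-C7. For one member, at the transition state of the trifluoromethyl member, C6-C7 is further along than C9-O8; for the other, C6-C7 is further along than C9-O8 at the transition state of the methyl member. For the carbon-oxygen bond, C9-O8 has covered 31% of the way to its product bond order at the transition state of the trifluoromethyl member, and C9-O8 has covered 36% of the way to its product bond order at the transition state of the methyl member. As for position along the path, the transition state is central in both members. Several quantities I can file as one line: the two members are about the same in the share of its change in bond order that C6-C7 has made, the charge on C6, the charge on C9 and the charge on O8, all at the transition state. The atom carrying the changed group is the one to note: the charge on C7 at the transition state of the trifluoromethyl member, 0.10 e, is more negative than that at the transition state of the methyl member, 0.16 e. Where the step ends: the reaction energy in electronic energy between the separate, relaxed molecules of the two sides at ωB97M-V/def2-TZVP//B3LYP-D3(BJ)/def2-SVP in the gas phase for the trifluoromethyl member, -19.4 kcal/mol, is lower than that for the methyl member, -11.2 kcal/mol. Finally, at the level of the geometries, the barrier in electronic energy above the separated molecules at B3LYP-D3(BJ)/def2-SVP in the gas phase for the trifluoromethyl member, 9.9 kcal/mol, is lower than that for the methyl member, 19.8 kcal/mol.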